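Right, the groups on the reacting atoms. I take the ring `Cl[C:4]1=[CH:11][CH2:3][CH2:13][CH:6]=[CH:1]1`. It has six members. C3 and C13 are neighbours in it, and each is a methylene carbon: C3 carries H3 and one other hydrogen, C13 carries H13 and one other hydrogen. C3 is joined to C11, and C11 is doubly bonded to C4, the carbon that holds the chlorine. C13 is joined to C6, and C6 is doubly bonded to C1. C4 lies two bonds from C3 and three bonds from C13.

Now the partner, `N#C/[CH:12]=[CH:9]\C#N`. C12 and C9 are joined by a double bond, and each carries one hydrogen and one cyano group.

The whole step reads `Cl[C:4]1=[CH:11][CH2:3][CH2:13][CH:6]=[CH:1]1.N#C/[CH:12]=[CH:9]\C#N>>Cl[c:4]1[cH:11][cH:3][cH:13][cH:6][cH:1]1.N#C[CH2:12][CH2:9]C#N`. The step drawn here, read from left to right, is a transfer of two hydrogens from a dihydroarene to an alkene, drawn as one step.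

I write down what has to change. H3 leaves C3 and lands on C12. H13 leaves C13 and lands on C9. So two bonds form, H3-C12 and H13-C9, and two break, H3-C3 and C13-H13. In `N#C[CH2:12][CH2:9]C#N` C12-C9 drops to a single bond. The ring ends as `Cl[c:4]1[cH:11][cH:3][cH:13][cH:6][cH:1]1`, with the chlorine still on C4. The carbon-chlorine bond stays, and so do both cyano groups.

That leaves open how these bonds move against one another and how high the path goes. I hold on to that and walk the path.

I need my conventions now. Unless something else is named, an energy here is an electronic energy at B3LYP-D3(BJ)/def2-SVP in the gas phase, and a barrier is counted from the complex of the two partners. Charges are IAO charges and bond orders are Wiberg bond orders in the IAO basis.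

I look at H3-C12 and H13-C9 and, on the ring, at H3-C3 and C13-H13. At 3% of the stretch of the path in which the bonds change the electronic energy at B3LYP-D3(BJ)/def2-SVP in the gas phase is 15.8 kcal/mol above the complex of the two partners, with H3-C12 at 1.94 Å (bond order 0.05), H13-C9 at 1.95 Å (0.05), H3-C3 at 1.10 Å (0.88), C13-H13 at 1.10 Å (0.88).

Where does the transition state lie? The transition state comes at 49% of the stretch of the path in which the bonds change. Judged by how far the bond changes have come, the transition state is early.

How high does it stand? The calculation gives a 30.1 kcal/mol barrier in electronic energy above the complex of the two partners at B3LYP-D3(BJ)/def2-SVP in the gas phase. Beside that stands a 38.3 kcal/mol barrier in electronic energy above the complex of the two partners at ωB97M-V/def2-TZVP//B3LYP-D3(BJ)/def2-SVP in the gas phase.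

Now the alkene carbons. Do H3-C12 and H13-C9 change together or one after the other? Along the path H3-C12 and H13-C9 change together. H3-C12 and H13-C9 are about equally far along at the transition state.

What about H3-C3 and C13-H13 on the ring? Along the path H3-C3 and C13-H13 change together. H3-C3 and C13-H13 are about equally far along at the transition state.

And how do H3-C3 on the ring and H13-C9 on the alkene stand against each other at the transition state? At the transition state, H3-C3 and H13-C9 are about equally far along. Along the path the bonds change in one stage.

I return to the same four bonds: H3-C12, H13-C9, H3-C3 and C13-H13. At 100% of the stretch of the path in which the bonds change the electronic energy at B3LYP-D3(BJ)/def2-SVP in the gas phase is 16.6 kcal/mol below the complex of the two partners, with H3-C12 at 1.09 Å (bond order 0.87), H13-C9 at 1.09 Å (0.87), H3-C3 at 1.90 Å (0.05), C13-H13 at 1.90 Å (0.05). The point at 100% of that stretch is not the path's end: its energy stands 21.0 kcal/mol above the minimum at the product end of the path. The calculation gives a -37.6 kcal/mol reaction energy in electronic energy between the minima at the two ends of the path at B3LYP-D3(BJ)/def2-SVP in the gas phase.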